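`COC(=O)C[C:9]#[N+:2][S-:8].c1cc([C:7]#[CH:6])co1>>COC(=O)C[c:9]1[n:2][s:8][cH:6][c:7]1-c1ccoc1`

`CCC[C:9]#[N+:2][S-:8].c1cc([C:7]#[CH:6])co1>>CCC[c:9]1[n:2][s:8][cH:6][c:7]1-c1ccoc1`

Each of the two reactions drawn here, read from left to right, is a 1,3-dipolar cycloaddition of a nitrile sulfide to an alkyne.

The single change between the two structures lies on C9 of the nitrile sulfide: the (methoxycarbonyl)methyl member carries there a methylene group bearing a methyl ester, and the propyl member carries an unbranched propyl chain. C9 gains a bond in the cycloaddition, so the varied group stands directly on a reacting atom. The carbon attached to C9 is a methylene carbon in each member; the ester function of the one and the terminal ethyl portion of the other lie beyond it. In both nitrile sulfides, C9 is triple-bonded to N2, which carries the formal positive charge, and N2 is singly bonded to S8, which carries the formal negative charge. The partner is the same in both reactions: a furan ring bearing an ethynyl group. C7 is the alkyne carbon bonded to the furan ring, and C6 is the terminal alkyne carbon with its hydrogen. Two bonds form, C9-C7 and S8-C6, and no bond breaks as drawn. The drawn triple bonds C9-N2 and C7-C6 both become bonds within the new ring, and the nitrogen-sulfur bond stays in place. Each product is an isothiazole, a five-membered ring of C9, N2, S8, C6 and C7, in which the furan ring stands on C7, C6 keeps its hydrogen and C9 holds the varied group.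

For either member a barrier is the height above the separated molecules; the level B3LYP-D3(BJ)/def2-SVP and the gas phase apply to every barrier here; two barriers that lie 1.0 kcal/mol or less apart count as too close to call; each structure is optimised at B3LYP-D3(BJ)/def2-SVP, and the harmonic frequencies are computed on it at the same level; 298.15 K and 1 atm, ideal gas, are the conditions of the free energies; at the saddle point the two molecules move as one: of two molecules' translation and rotation only one molecule's is left, and the free energy counts that loss where the electronic energy does not.

The barriers in electronic energy are 4.6 kcal/mol for the (methoxycarbonyl)methyl member and 7.0 kcal/mol for the propyl member: the (methoxycarbonyl)methyl member has the lower barrier, by 2.4 kcal/mol.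

In free energy the barrier is 19.4 kcal/mol for the (methoxycarbonyl)methyl member and 20.0 kcal/mol for the propyl member; with 0.6 kcal/mol between the two, the barriers are too close to call.

With the change of the kind of energy the (methoxycarbonyl)methyl member's barrier moves by +14.8 kcal/mol and the propyl member's by +13.0 kcal/mol; with its sign, as the propyl member's barrier less the (methoxycarbonyl)methyl member's, the gap reads +2.4 kcal/mol and then +0.6 kcal/mol: a move of 1.8 kcal/mol.

Across 343 counted pairs of 273 reactions in this class, barriers move by 11.8 kcal/mol in the median, gaps by 0.4 kcal/mol, each taken without its sign; in eight of ten pairs the gap moves by 1.0 kcal/mol at most; the order that is called in electronic energy, in 116 pairs, stands in free energy in 84, is turned round in none and is too close to call in 32; this pair is among those counted.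

When a further pair of the class is taken up, the gap in free energy is usually found within 1.0 kcal/mol of the gap in electronic energy; against a gap's 0.4 kcal/mol, a barrier's own median move is 11.8 kcal/mol: twice as much or more; how true the harmonic treatment is lies outside these numbers.

With 1.8 kcal/mol, the move of this pair's gap lies beyond the allowance of 1.0 kcal/mol; the order of the two is called in electronic energy and too close to call in free energy.

How often such an estimate holds was counted on some computed cases of the class; for further cases it may hold less often.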